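What does it take to get from the two molecules below to the single product, and what moves on the way? The step on the page is `Brc1ccc([C:4](c2ccc(Br)cc2)=[O+:1][O-:7])cc1.[OH2:3]>>Brc1ccc([C:4](c2ccc(Br)cc2)([O:1][OH:7])[OH:3])cc1`. The step drawn here, read from left to right, is an addition of the O-H bond of a single water or alcohol molecule across a carbonyl oxide, computed in the gas phase. In the drawing, partner A is `[O-:7][O+:1]=[C:4](c1ccc(Br)cc1)c1ccc(Br)cc1`, which bears O1, C4 and O7, and partner B is `[OH2:3]`, which bears H3 and O3.

Start with what the structures give away. Two benzene rings sit on C4, each with a bromine opposite the point of attachment. C4 is double-bonded to O1, which carries a positive formal charge, and O1 is joined to O7, which carries a negative one. On the other side stands plain water, with nothing on O3 but its hydrogens. Comparing the two sides of the arrow, C4-O3 forms, O7-H3 forms and O3-H3 breaks, while C4-O1 drops to a single bond. So the water molecule is split across the ends of that three-atom chain: its oxygen goes to carbon and one of its hydrogens goes to the terminal oxygen.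

That leaves several open questions. Does the hydrogen travel while the oxygen attaches, or does one event wait for the other? Where on the path does the saddle point lie?

The optimised saddle point has a single imaginary frequency of 724i cm-1 and shows C4-O3 at 2.04 Å and O7-H3 at 1.34 Å and O3-H3 at 1.13 Å at the transition state. For comparison, the path begins with an O3-H3 distance of 0.98 Å at the reactant end of the path and finishes with a C4-O3 distance of 1.41 Å at the product end of the path and an O7-H3 distance of 0.98 Å. How far has each bond come? Here, by bond order is meant the Wiberg bond order in the IAO basis, by charge the IAO charge, at B3LYP-D3(BJ)/def2-SVP. C4-O3 has covered 33% of the way to its product bond order at the transition state, O7-H3 has covered 34% of the way to its product bond order, and O3-H3 has covered 33% of the way to its product bond order. On average the three forming and breaking bonds stand at 33% of their change in bond order, and this is an early transition state. The old double bond stands at a bond order of 1.27 for C4-O1 at the transition state. In the calculation, along the path O7-H3 and O3-H3 change together, and along the path the bonds change in one stage.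

Which partner gives electrons to the other? The orbitals offer one view: the gap from the HOMO of partner A to the LUMO of partner B at B3LYP-D3(BJ)/def2-SVP, 7.3 eV, is larger than the gap from the HOMO of partner B to the LUMO of partner A at B3LYP-D3(BJ)/def2-SVP, 5.0 eV. For the oxygen that attaches, the calculation has O3 with a charge of -0.72 e at the reactant end of the path and O3 with a charge of -0.63 e at the transition state. For the carbon it attaches to, the values are C4 with a charge of 0.30 e at the reactant end of the path and C4 with a charge of 0.37 e at the transition state.

How high is the step? The setting, unless another is named: electronic energy, ωB97M-V/def2-TZVP//B3LYP-D3(BJ)/def2-SVP, the gas phase; a barrier is measured from the separated molecules. The calculation arrives at a -2.6 kcal/mol barrier at ωB97M-V/def2-TZVP//B3LYP-D3(BJ)/def2-SVP in the gas phase, in electronic energy, above the separated molecules. Beside it stands an 8.9 kcal/mol barrier at ωB97M-V/def2-TZVP//B3LYP-D3(BJ)/def2-SVP in the gas phase, in electronic energy, above the complex of the two partners. The separated molecules first bind to a complex that lies 11.5 kcal/mol below them; the saddle point lies above that complex and below the separated molecules: hence the minus sign.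

What does it cost to bend each partner into shape? In the calculation, the electronic distortion energy of partner A at B3LYP-D3(BJ)/def2-SVP in the gas phase, 16.5 kcal/mol, is larger than that of partner B, 11.7 kcal/mol. Once bent, the two partners show an electronic interaction energy of -32.9 kcal/mol between the two distorted partners at the transition state at B3LYP-D3(BJ)/def2-SVP in the gas phase.

And where does the step end? It finishes at a -43.1 kcal/mol reaction energy at ωB97M-V/def2-TZVP//B3LYP-D3(BJ)/def2-SVP in the gas phase, in electronic energy, between the separate, relaxed molecules of the two sides.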